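In `C[C@:7]1([CH:4]=O)[CH:8]=[CH:5][CH:9]=[C:2]1c1ccccc1F>>C[C:7]1=[C:2](c2ccccc2F)[CH:9]=[CH:5][C@@H:8]1[CH:4]=O`, what has to change for C4-C8 to form and C4-C7 to break, and what does each ring atom bear on either side of the arrow?

The step drawn here, read from left to right, is a [1,5]-sigmatropic shift of an acyl group around a cyclopentadiene ring.

C4-C8 forms and C4-C7 breaks. C4 is the carbon of a formyl group: it carries one hydrogen and a double bond to oxygen, and both are drawn unchanged on the two sides of the arrow. In the reactant the ring consists of five carbons, in the sequence C7, C8, C5, C9, C2, closing back on C7. C7 is the one saturated ring carbon. It is quaternary and a stereocentre, with a methyl group and the formyl group as its two substituents outside the ring. C8 and C5 share one ring double bond, C9 and C2 share the other, and C5-C9 joins the two as a single bond, so the ring is a cyclopentadiene. C8, C5 and C9 each bear one hydrogen. C2 bears an ortho-fluorophenyl group and is one ring neighbour of C7; C8, with its hydrogen, is the other.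

C8-C5 drops to a single bond, and C9-C2 drops to a single bond. C7-C2 rises to a double bond, and C5-C9 rises to a double bond. The product `C[C:7]1=[C:2](c2ccccc2F)[CH:9]=[CH:5][C@@H:8]1[CH:4]=O` is again a cyclopentadiene. Its saturated ring carbon is C8, a stereocentre bearing the formyl group and one hydrogen, and its new ring double bonds are C5-C9 and C7-C2, the latter joining the carbon with the methyl group to the carbon with the ortho-fluorophenyl group.

In this class one molecule passes through the saddle point; level, geometries and harmonic frequencies: B3LYP-D3(BJ)/def2-SVP; an ideal gas, 298.15 K, 1 atm; barriers count from the reactant at its lowest located minimum. Added here are the changes in zero-point energy and thermal enthalpy and the entropy term, which is minus the temperature times the change in entropy. In electronic energy 26.0 kcal/mol, in free energy 24.7 kcal/mol: this reaction's correction comes to -1.3 kcal/mol. 145 reactions counted for the class: a median correction of -0.6 kcal/mol, four in five between -1.4 kcal/mol and +0.1 kcal/mol; here it lies inside that range. For a further reaction of the class: its electronic barrier less 0.6 kcal/mol, margin 0.8 kcal/mol: enough in at least four of five counted reactions. For this reaction the median correction gives 25.4 kcal/mol, the computed barrier 24.7 kcal/mol: a gap of 0.7 kcal/mol, inside the margin.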